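How high is the barrier of this step, `c1(N(C[CH:4]=[CH2:2])C([C@@H]2CCCNC2)=O)[c:3]c(-c2nc(c(cc2)F)NCC2CCOCC2)c(Cl)cn1>>C1N(c2[c:3]([C@@H:4]1[CH2:2])c(c(Cl)cn2)-c1ccc(c(n1)NCC1CCOCC1)F)C([C@H]1CNCCC1)=O`? The change drawn is a closure of a five-membered ring by an aryl radical on an allyl group. Begin with the drawn structures. In the reactant, C3 is the pyridine ring carbon that carries the open valence. Its two ring neighbours hold the amide nitrogen and the second pyridine ring, the one bearing fluorine and the amine side chain. The amide nitrogen also carries the carbonyl group of the piperidine and the allyl group, whose inner carbon is C4 and whose terminal methylene is C2. One bond forms, C4-C3, and none breaks. The C2-C4 double bond turns into a single bond, and in the product the open valence sits on C2, a methylene group attached to the new ring.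

What has to be known about the transition state? How far apart do C3 and C4 stand there, and what does the double bond look like? The reactant gives the reference, with C2-C4 of length 1.32 Å in the path's first minimum. The transition state shows C4-C3 measuring 2.35 Å at the saddle point, alongside C2-C4 at 1.34 Å at the transition state. The product has C4-C3 measuring 1.52 Å at the product end of the path, alongside C2-C4 at 1.49 Å at the product end of the path.

What does this step cost in energy? Both energies and geometries stem from a neural network potential named OrbMol v2. Now the energies: barriers count from the minimum at the start of the path, in gas-phase electronic energy. So how high is the climb? The calculation returns a barrier of 5.0 kcal/mol. And where does the step come out? The computation finds a -35.4 kcal/mol reaction energy from start to end of the path. The path started from one starting conformer. The potential aims to copy ωB97M-V in def2-TZVPD.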